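`FC(F)(F)c1cc[c:6](=[O:9])[nH:8]c1.[OH2:4]`

Two bonds have to be made, H8-O4 and O9-H4, and two have to be broken, H8-N8 and O4-H4, in the step `FC(F)(F)c1cc[c:6](=[O:9])[nH:8]c1.[OH2:4]>>FC(F)(F)c1cc[c:6]([OH:9])[n:8]c1.[OH2:4]`. Read the left side with care. In `FC(F)(F)c1cc[c:6](=[O:9])[nH:8]c1` the ring nitrogen N8 carries H8, and its neighbour C6 carries O9 through a drawn double bond. The partner is one water molecule, `[OH2:4]`, whose oxygen O4 carries H4. On the right side, in `FC(F)(F)c1cc[c:6]([OH:9])[n:8]c1`, the former H4 stands on O9 and N8 carries no hydrogen. C6-O9 drops to a single bond. The water molecule on that side, `[OH2:4]`, has O4 again, now with H8 in place of H4. The trifluoromethyl group stays on the ring with its bonds untouched.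

The step drawn here, read from left to right, is a tautomerisation by a 1,3-proton shift over one relay molecule.

Each of the two hydrogens has to pass from one heavy atom to another: H8 from N8 to O4, and H4 from O4 to O9. Energies and bond orders now come in. The level here is B3LYP-D3(BJ)/ma-def2-SVP (with p functions on hydrogen) in a conductor-like polarizable continuum model of water and the kind of energy electronic energy, save where another is named; a barrier is measured from the complex of the two partners; the geometries were optimised in that medium too. By bond order is meant the Wiberg bond order in the IAO basis, by charge the IAO charge.

What lengths and bond orders do H8-N8, H8-O4, O4-H4 and O9-H4 show on the way to the transition state? In the calculation, 51% of the way along the stretch of the path in which the bonds change the electronic energy at B3LYP-D3(BJ)/ma-def2-SVP (with p functions on hydrogen) in a conductor-like polarizable continuum model of water lies 15.6 kcal/mol above the complex of the two partners; H8-O4 measures 1.20 Å (bond order 0.43), O9-H4 measures 1.32 Å (0.34), H8-N8 measures 1.32 Å (0.45), O4-H4 measures 1.13 Å (0.53).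

Where does the transition state lie? The transition state is reached at 53% of the stretch of the path in which the bonds change. Judged by how far the bond changes have come at the transition state, 51% on average (under 40% early, over 60% late), the transition state is central; the per cent of the stretch says where it lies on the way, which is another measure.

How high is the barrier to the passage of H8 and H4? The calculation arrives at a barrier in electronic energy above the complex of the two partners at B3LYP-D3(BJ)/ma-def2-SVP (with p functions on hydrogen) in a conductor-like polarizable continuum model of water that comes to 15.8 kcal/mol. Beside it stands a barrier in electronic energy above the complex of the two partners at ωB97M-V/def2-TZVP//B3LYP-D3(BJ)/ma-def2-SVP (with p functions on hydrogen) in a conductor-like polarizable continuum model of water that comes to 16.8 kcal/mol.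

H4 is the hydrogen that O4 passes on to O9. Do O9-H4 and O4-H4 change together or one after the other? Along the path O9-H4 and O4-H4 change together. Along the path the bonds change in one stage.

Now take H8-N8 and O4-H4, the two bonds that break, beside H8-O4 and O9-H4, the two that form. Where do these four bonds stand at the far side of the stretch? On the computed path, 99% of the way along the stretch of the path in which the bonds change the electronic energy at B3LYP-D3(BJ)/ma-def2-SVP (with p functions on hydrogen) in a conductor-like polarizable continuum model of water lies 5.9 kcal/mol above the complex of the two partners; H8-O4 measures 1.00 Å (bond order 0.72), O9-H4 measures 1.00 Å (0.70), H8-N8 measures 1.73 Å (0.15), O4-H4 measures 1.65 Å (0.15). For the whole step the calculation gives a reaction energy of 5.2 kcal/mol in electronic energy between the minima at the two ends of the path at B3LYP-D3(BJ)/ma-def2-SVP (with p functions on hydrogen) in a conductor-like polarizable continuum model of water.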